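I start with what is drawn. Four small lactones, one skeleton. The methyl member is `CC1COC1=O`, the hydroxy member is `O=C1OCC1O`, the hydrogen member is `O=C1CCO1`, the amino member is `NC1COC1=O`. Each is a ring of four atoms as drawn: a carbonyl carbon, a ring oxygen, a methylene carbon, and the carbon that carries the varied group.

I put labels on it, using the methyl member as my template: `C[CH:9]1[C:6](=O)[O:5][CH2:3]1>>C[CH:9]=[CH2:3].O=[C:6]=[O:5]`. C6 is the carbonyl carbon. O5 is the ring oxygen. C3 is the methylene carbon next to O5. C9 sits between C3 and C6. The varied group hangs on C9. That places it directly on a reacting atom, at one end of the C9-C6 bond, and one atom away from C3.

What has to happen? C9-C6 breaks. C3-O5 breaks. The bond between C9 and C3 rises to a double bond. C6-O5 rises to a double bond. Out come an alkene and carbon dioxide. The reacting atoms form a ring of four atoms at the transition state, in every member. Nothing outside that ring changes its connections.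

I sort the members by what is drawn. The amino and hydroxy members put an atom with lone pairs on C9. The methyl member puts a carbon there. The hydrogen member puts nothing but hydrogen there. The alkene inherits the group: `C=CN` from the amino member, `C=CO` from the hydroxy member, `C=CC` from the methyl member, `C=C` from the hydrogen member. The other product is `O=C=O` each time.

Before any number, I set down the blind reasoning. The forecaster pictured positive charge building on C9 as the ring opens. It reasoned that the group on C9 should order the barriers by how well it supports that charge. The forecaster thought the nitrogen lone pair would feed into C9 best, so the amino member should have the lowest barrier. It reasoned that oxygen would grip its electrons more tightly, so the hydroxy member should come next. The methyl group was expected to help only weakly. The hydrogen member was expected to get no help and to have the highest barrier. The forecaster assumed the rings themselves would contribute equally across the set.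

Now I need energies, and a convention for them: energies are given in electronic energy at ωB97M-V/def2-TZVP//B3LYP-D3(BJ)/def2-SVP in the gas phase, unless something else is named, and a barrier is counted from the minimum at the reactant end of the path.

How do the four barriers line up? The blind forecast that the barriers would rise in the order the amino member, the hydroxy member, the methyl member and the hydrogen member does not hold: in rising order of the barrier in electronic energy above the minimum at the reactant end of the path at ωB97M-V/def2-TZVP//B3LYP-D3(BJ)/def2-SVP in the gas phase: the hydroxy member, 42.5 kcal/mol; the hydrogen member, 44.6 kcal/mol, and the methyl member, 44.6 kcal/mol, and the amino member, 45.4 kcal/mol, about the same. The spread across the four is a range of 2.9 kcal/mol between the lowest and the highest value of the barrier in electronic energy above the minimum at the reactant end of the path at ωB97M-V/def2-TZVP//B3LYP-D3(BJ)/def2-SVP in the gas phase in the series.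

Next quantity, one at a time. I ask about the reaction energy. The calculation places them in rising order of the reaction energy in electronic energy between the minima at the two ends of the path at ωB97M-V/def2-TZVP//B3LYP-D3(BJ)/def2-SVP in the gas phase: the hydroxy member, -19.0 kcal/mol, and the amino member, -18.8 kcal/mol, about the same; the methyl member, -12.5 kcal/mol; the hydrogen member, -11.0 kcal/mol.

Now the transition states themselves. I want to know how far the two breaking bonds have come. For that I need a definition: bond orders are Wiberg bond orders in the IAO basis, at B3LYP-D3(BJ)/def2-SVP. On position along the path, the transition state is central in all four members.

I go member by member, in my sorting order, and I look at different things as I go. The methyl member comes up with 1.82 Å for C9-C6 and 2.08 Å for C3-O5 at the transition state of the methyl member. In bond-order terms, C3-O5 is further along than C9-C6 at the transition state of the methyl member, and on average the two breaking bonds stand at 59% of their change in bond order at the transition state of the methyl member.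

On to the hydroxy member. Its saddle point has 1.75 Å for C9-C6 and 2.11 Å for C3-O5 at the transition state of the hydroxy member. Here too at the transition state of the hydroxy member, C3-O5 is further along than C9-C6. I note that on average the two breaking bonds stand at 55% of their change in bond order at the transition state of the hydroxy member.

The hydrogen member is my reference with nothing attached. The optimised structure shows 1.85 Å for C9-C6 and 2.07 Å for C3-O5 at the transition state of the hydrogen member. Which bond is further? At the transition state of the hydrogen member, C3-O5 is further along than C9-C6, and on average the two breaking bonds stand at 59% of their change in bond order at the transition state of the hydrogen member.

The amino member remains. I find 1.79 Å for C9-C6 and 2.08 Å for C3-O5 at the transition state of the amino member. Again the question of the two bonds: at the transition state of the amino member, C9-C6 is less advanced than C3-O5. Then the mean: on average the two breaking bonds stand at 55% of their change in bond order at the transition state of the amino member.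

One quantity is left: how evenly the bonds change. I collect it in the same order as before. The methyl member has a synchronicity of 0.77 at the transition state of the methyl member, and the hydroxy member has a synchronicity of 0.69 at the transition state of the hydroxy member. For the remaining pair the computed values are a synchronicity of 0.80 at the transition state of the hydrogen member and a synchronicity of 0.73 at the transition state of the amino member.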